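Let us start with what is drawn on the board. One partner is `[CH:9]#[N+:7][NH-:4]`, three heavy atoms in a row: C9 carries a hydrogen and a triple bond to N7, N7 has the formal positive charge, and N4 carries a hydrogen and the formal negative charge. The other partner is `[CH2:3]=[CH:8]C1CC1`, an alkene whose inner carbon C8 bears a cyclopropyl ring while C3 is a plain methylene end. In the product `[CH:9]1=[N:7][NH:4][CH2:3][C@@H:8]1C1CC1` the bond C9-C8 forms and the bond N4-C3 forms, so a five-membered ring closes with the cyclopropyl group on the carbon next to C9. The bond C9-N7 drops to a double bond, and C8-C3 drops to a single bond.

What would one say about the energies from the drawing alone? The forecaster reasoned that the cyclopropyl group should help a little as a donor to the alkene and should hinder a little by its size at C8. It thought that the two effects would roughly cancel, so that the barrier should be that of a simple terminal alkene. The forecaster argued that the linear three-atom partner would have to bend on the way. For the reaction energy the forecaster reasoned that two pi bonds would turn into two sigma bonds, that the charge separation would vanish, and that the new ring should be an easy one to close.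

Now we need a convention: what follows is electronic energy at ωB97M-V/def2-TZVP on geometries from B3LYP-D3(BJ)/def2-SVP in the gas phase wherever nothing else is named, with each barrier counted from the separated molecules. For this saddle point we write down a barrier of 9.8 kcal/mol in electronic energy above the separated molecules at ωB97M-V/def2-TZVP//B3LYP-D3(BJ)/def2-SVP in the gas phase. On the height of the climb, the blind forecast of 11.0 kcal/mol for the barrier in electronic energy above the separated molecules at ωB97M-V/def2-TZVP//B3LYP-D3(BJ)/def2-SVP in the gas phase was 1.2 kcal/mol too high, which counts as a hit. The other end of the path has a reaction energy of -66.4 kcal/mol in electronic energy between the separate, relaxed molecules of the two sides at ωB97M-V/def2-TZVP//B3LYP-D3(BJ)/def2-SVP in the gas phase. The blind forecast of -52.0 kcal/mol for the reaction energy in electronic energy between the separate, relaxed molecules of the two sides at ωB97M-V/def2-TZVP//B3LYP-D3(BJ)/def2-SVP in the gas phase was 14.4 kcal/mol too high.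

From where do we count? The two partners can meet in a complex, and from that zero the same saddle point gives a barrier of 13.7 kcal/mol in electronic energy above the complex of the two partners at ωB97M-V/def2-TZVP//B3LYP-D3(BJ)/def2-SVP in the gas phase. At the geometry's own level, counted from the complex of the two partners the barrier in electronic energy at B3LYP-D3(BJ)/def2-SVP in the gas phase is 5.6 kcal/mol higher than counted from the separated molecules. Keep basis-set superposition in mind: with a double-zeta basis, partners that sit close use each other's basis functions, so the complex and the saddle point both come out a few kcal/mol too low relative to the separated molecules.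

Next we keep the geometries and change the level: with the saddle point and the minima on both sides kept as optimised at B3LYP-D3(BJ)/def2-SVP, the barrier in electronic energy above the separated molecules in the gas phase comes to 6.8 kcal/mol at B3LYP-D3(BJ)/def2-SVP, 6.1 kcal/mol at PBE0-D3(BJ)/def2-SVP, 9.2 kcal/mol at ωB97X-D/def2-SVP, 11.4 kcal/mol at ωB97X-D/def2-TZVP and 9.8 kcal/mol at ωB97M-V/def2-TZVP. Set against the geometry's own level, in electronic energy in the gas phase, the change from B3LYP-D3(BJ)/def2-SVP to PBE0-D3(BJ)/def2-SVP//B3LYP-D3(BJ)/def2-SVP moves the barrier, counted from the separated molecules, by 0.7 kcal/mol, which counts as about the same. With another functional, in electronic energy in the gas phase, the change from B3LYP-D3(BJ)/def2-SVP to ωB97X-D/def2-SVP//B3LYP-D3(BJ)/def2-SVP raises the barrier, counted from the separated molecules, by 2.4 kcal/mol. Then, in electronic energy in the gas phase, the change from B3LYP-D3(BJ)/def2-SVP to ωB97X-D/def2-TZVP//B3LYP-D3(BJ)/def2-SVP raises the barrier, counted from the separated molecules, by 4.7 kcal/mol.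

The media come at the end of our round. For acetonitrile, going from the gas phase to a conductor-like polarizable continuum model of acetonitrile at B3LYP-D3(BJ)/def2-SVP, in electronic energy, raises the barrier, counted from the separated molecules, by 2.3 kcal/mol, and going from the gas phase to the SMD (solvation model based on density) continuum model of acetonitrile at B3LYP-D3(BJ)/def2-SVP, in electronic energy, raises the barrier, counted from the separated molecules, by 1.4 kcal/mol. For toluene, going from the gas phase to a conductor-like polarizable continuum model of toluene at B3LYP-D3(BJ)/def2-SVP, in electronic energy, raises the barrier, counted from the separated molecules, by 1.3 kcal/mol, and going from the gas phase to the SMD (solvation model based on density) continuum model of toluene at B3LYP-D3(BJ)/def2-SVP, in electronic energy, moves the barrier, counted from the separated molecules, by 0.5 kcal/mol, which counts as about the same.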